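Start with the groups in `C[C:8](C)=[S+:1][O-:9].C[C:4]#[CH:2]>>C[C:8]1(C)[S:1][O:9][C:4](C)=[CH:2]1`, and you can read them straight off the drawing. C8 carries two methyl groups and is double-bonded to S1. S1 bears a positive formal charge and is joined to O9, which bears a negative one. In the alkyne, C4 carries a methyl group and C2 carries a hydrogen.

As drawn, from left to right, this step is a 1,3-dipolar cycloaddition of a sulfine (a thiocarbonyl oxide) to an alkyne.

Which bonds must form? C8-C2 forms, and O9-C4 forms. The product is a five-membered ring with a carbon-carbon double bond, and sulfur and oxygen sit next to each other in it.

What would you predict from this alone? The forecaster reasoned that two new sigma bonds would be paid for by one alkyne pi bond and a weak carbon-sulfur pi bond. That trade should run clearly downhill. The forecaster expected the fragile sulfur-oxygen single bond in the small ring to give some of that energy back. The forecaster judged the sulfine a moderate dipole and expected the two methyl groups on C8 to add a cost to bringing the alkyne close.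

So how high is the barrier? First the ground rules: unless something else is named, an energy here is an electronic energy at ωB97M-V/def2-TZVP on geometries from B3LYP-D3(BJ)/def2-SVP in the gas phase, and a barrier is counted from the separated molecules. For this step the calculation gives a 23.6 kcal/mol barrier in electronic energy above the separated molecules at ωB97M-V/def2-TZVP//B3LYP-D3(BJ)/def2-SVP in the gas phase. The blind forecast of 24.0 kcal/mol for the barrier in electronic energy above the separated molecules at ωB97M-V/def2-TZVP//B3LYP-D3(BJ)/def2-SVP in the gas phase was 0.4 kcal/mol too high, which counts as a hit.

But is that the only number you can call the barrier? Go from one kind of energy to the next. Zero-point energy is the vibrational energy that a molecule keeps even at the lowest possible temperature. With that term included, the step has a 24.7 kcal/mol barrier in electronic energy with zero-point energy above the separated molecules at ωB97M-V/def2-TZVP//B3LYP-D3(BJ)/def2-SVP in the gas phase. Enthalpy comes next, with a 24.0 kcal/mol barrier in enthalpy above the separated molecules at ωB97M-V/def2-TZVP//B3LYP-D3(BJ)/def2-SVP in the gas phase. And free energy? The harmonic treatment brings a 36.5 kcal/mol barrier in free energy (harmonic, 1 atm) above the separated molecules at ωB97M-V/def2-TZVP//B3LYP-D3(BJ)/def2-SVP in the gas phase. Treat the low modes after Grimme and you have a 36.6 kcal/mol barrier in free energy (low modes after Grimme, 1 atm) above the separated molecules at ωB97M-V/def2-TZVP//B3LYP-D3(BJ)/def2-SVP in the gas phase. Now change the standard state, and the Grimme treatment brings a 34.7 kcal/mol barrier in free energy (low modes after Grimme, 1 M) above the separated molecules at ωB97M-V/def2-TZVP//B3LYP-D3(BJ)/def2-SVP in the gas phase. The harmonic treatment at that standard state brings a 34.6 kcal/mol barrier in free energy (harmonic, 1 M) above the separated molecules at ωB97M-V/def2-TZVP//B3LYP-D3(BJ)/def2-SVP in the gas phase.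

Where do you start counting? Everything so far began at the separated molecules. The two partners can also sit together as a complex, and that minimum is a starting point of its own. From there the calculation has a 28.4 kcal/mol barrier in electronic energy above the complex of the two partners at ωB97M-V/def2-TZVP//B3LYP-D3(BJ)/def2-SVP in the gas phase. On the free-energy side, the same zero brings a 30.4 kcal/mol barrier in free energy (low modes after Grimme, 1 M) above the complex of the two partners at ωB97M-V/def2-TZVP//B3LYP-D3(BJ)/def2-SVP in the gas phase.

And where does the step lead? The path ends with a reaction energy of -44.0 kcal/mol in electronic energy between the minima at the two ends of the path at ωB97M-V/def2-TZVP//B3LYP-D3(BJ)/def2-SVP in the gas phase. The same path also has a reaction energy of -52.2 kcal/mol in electronic energy between the minima at the two ends of the path at B3LYP-D3(BJ)/def2-SVP in the gas phase. The two sides show a reaction energy of -48.9 kcal/mol in electronic energy between the separate, relaxed molecules of the two sides at ωB97M-V/def2-TZVP//B3LYP-D3(BJ)/def2-SVP in the gas phase. The blind forecast of -33.0 kcal/mol for the reaction energy in electronic energy between the separate, relaxed molecules of the two sides at ωB97M-V/def2-TZVP//B3LYP-D3(BJ)/def2-SVP in the gas phase was 15.9 kcal/mol too high.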